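What sits at the reacting atoms of `C[S@@+:6]([CH2:3][CH:7]=[CH2:5])[CH-:2]C=O>>C[S:6][C@@H:2](C=O)[CH2:5][CH:7]=[CH2:3]`? The positively charged sulfur S6 carries a methyl group, the allyl arm through its methylene carbon C3, and the negatively charged carbon C2. S6 is a stereocentre as drawn. C2 bears one hydrogen and a formyl group. Along the allyl arm, C3 is joined to C7, and C7 is double-bonded to the terminal methylene carbon C5.

The step drawn here, read from left to right, is a [2,3]-sigmatropic rearrangement of an allylic sulfonium or ammonium ylide.

Which bonds change? C5-C2 forms and C3-S6 breaks. C7-C3 rises to a double bond, and C5-C7 drops to a single bond.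

What is new in `[CH2:3]=[CH:7][CH2:5][C@H:2](C=O)[S:6]C`? C2 is now a stereocentre bearing C5, and S6 is a neutral sulfide sulfur. C3 is now the terminal methylene carbon.

Counted from the reactant at its lowest located minimum: electronic energies, gas phase, geometries from B3LYP-D3(BJ)/def2-SVP throughout. From M06-2X/def2-TZVP to ωB97M-V/def2-TZVP this step's barrier goes from 17.6 kcal/mol to 19.1 kcal/mol: by +1.5 kcal/mol. That move has a median of +0.9 kcal/mol in its class (67 steps computed alike) and runs from +0.5 kcal/mol to +1.5 kcal/mol in eight of ten: this step lies at the upper edge of that span. For a next step of this class computed alike, add the class's median to its barrier at M06-2X/def2-TZVP and allow 0.6 kcal/mol either way for the barrier at ωB97M-V/def2-TZVP: of the steps counted, eight of ten or more bear that out. Taken as it is, this step's barrier at M06-2X/def2-TZVP misses the one at ωB97M-V/def2-TZVP by 1.5 kcal/mol; with the median added the sum reads 18.5 kcal/mol and misses by 0.6 kcal/mol: within the allowance. This step does not belong to the 67 steps counted.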